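The bonds to make in `CC[C:4]#[N+:2][S-:5].CN(c1ccccc1)[C:8]#[N:1]>>CC[c:4]1[n:2][s:5][c:8](N(C)c2ccccc2)[n:1]1` are C4-N1 and S5-C8. No drawn bond breaks outright: C4-N2 and N1-C8 are triple bonds on the left and ring bonds on the right. On the left, S5 carries a formal negative charge, N2 a formal positive charge, and C4 holds the ethyl group. In the other molecule, C8 is the carbon of the cyano group, joined to a nitrogen with a methyl and a phenyl group, and N1 is the end nitrogen. So S5 has to reach C8, and C4 has to reach N1. On the right stands a five-membered ring of sulfur, two nitrogens and two carbons, with both substituents still in place.

As drawn, from left to right, this step is a 1,3-dipolar cycloaddition of a nitrile sulfide to a cyano group.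

Anyone planning around this ring wants a barrier, and a barrier from a calculation comes with a level attached. The saddle point and the minima on both sides were optimised at B3LYP-D3(BJ)/def2-SVP, and each further level is a single point on those geometries. How high is the saddle point above the two starting molecules? Where does the complex of the two partners stand on that scale? What do the single points give?

Energies are given in electronic energy at B3LYP-D3(BJ)/def2-SVP in the gas phase and a barrier is counted from the separated molecules, unless something else is named. For the climb from the two starting molecules, the calculation has a barrier that comes to 1.6 kcal/mol above the separated molecules, in electronic energy at B3LYP-D3(BJ)/def2-SVP in the gas phase. The two partners also form a complex on the way in, and that starting point brings a barrier that comes to 12.8 kcal/mol above the complex of the two partners, in electronic energy at B3LYP-D3(BJ)/def2-SVP in the gas phase. Counted from the complex of the two partners the barrier in electronic energy at B3LYP-D3(BJ)/def2-SVP in the gas phase is 11.2 kcal/mol higher than counted from the separated molecules. The depth of the complex is no sharp number here: in a double-zeta basis close partners borrow each other's basis functions, and that lowers both the complex and the transition state by a few kcal/mol against the separated molecules.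

Now the single points, taken in turn, each for the same saddle point and the same minima. The first of them gives a barrier that comes to 6.4 kcal/mol above the separated molecules, in electronic energy at M06-2X/6-31G(d)//B3LYP-D3(BJ)/def2-SVP in the gas phase. The second has a barrier that comes to 7.3 kcal/mol above the separated molecules, in electronic energy at M06-2X/6-311+G(d,p)//B3LYP-D3(BJ)/def2-SVP in the gas phase.

What about the two ends of the path, the separate molecules on the left and the ring on the right? The optimisation level brings a reaction energy of -57.3 kcal/mol between the separate, relaxed molecules of the two sides, in electronic energy at B3LYP-D3(BJ)/def2-SVP in the gas phase. The first single point gives a reaction energy of -57.4 kcal/mol between the separate, relaxed molecules of the two sides, in electronic energy at M06-2X/6-31G(d)//B3LYP-D3(BJ)/def2-SVP in the gas phase. The second has a reaction energy of -54.2 kcal/mol between the separate, relaxed molecules of the two sides, in electronic energy at M06-2X/6-311+G(d,p)//B3LYP-D3(BJ)/def2-SVP in the gas phase.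

That leaves the barrier once more, and the question of how large each shift is against the level of the optimisation. For the first single point, in electronic energy in the gas phase, the change from B3LYP-D3(BJ)/def2-SVP to M06-2X/6-31G(d)//B3LYP-D3(BJ)/def2-SVP raises the barrier, counted from the separated molecules, by 4.8 kcal/mol. For the second, in electronic energy in the gas phase, the change from B3LYP-D3(BJ)/def2-SVP to M06-2X/6-311+G(d,p)//B3LYP-D3(BJ)/def2-SVP raises the barrier, counted from the separated molecules, by 5.7 kcal/mol.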